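Let us begin with what is drawn on the board, the whole reaction with its labelled atoms: `Fc1ccc(cc1)-n1ncc2C[C@]3([C@@H](O)[C@@H](C[C:9]#[CH:3])CCC3)C=Cc12.C1([N:8]=[N+:1]=[N-:2])CCCCC1>>[n:1]1[n:8](C2CCCCC2)[cH:3][c:9]([n:2]1)C[C@H]1CCC[C@]2(C=Cc3c(C2)cnn3-c2ccc(cc2)F)[C@H]1O`. As drawn, the step is a cycloaddition of an azide to a terminal alkyne that gives the 1,4-triazole. In the substrate we see the alkyne on a methylene chain: C9 carries that chain and C3 carries the terminal hydrogen. In the cyclohexyl azide we see N8 bonded to the cyclohexyl ring, N1 as the central nitrogen and N2 as the outer one. Reading across the arrow, C3-N8 forms and C9-N2 forms. The product carries a five-membered triazole ring.

Now we ask what somebody would make of these pictures alone. The forecaster saw the drawings, the changing bonds, the method and what was asked, and no number. The forecaster reasoned that no electron-withdrawing group would lower the acceptor orbital of the alkyne. It reasoned that the azide would be just as plain. The forecaster expected distortion to dominate the barrier. It reasoned that the azide would have to bend and the alkyne would have to lose linearity before bonding paid back. The forecaster assumed that part of the weak attraction between the partners would also be given up on the climb.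

On the two forming bonds, the forecaster expected a mild inequality. The forecaster thought that the secondary cyclohexyl group would shield N8. It reasoned that N2 would be unhindered and that the alkyl donor would make C9 somewhat more electrophilic. It expected C9-N2 to be the shorter of the forming bonds at the transition state and C3-N8 the longer.

Now the calculation. A neural network potential named OrbMol v2 supplied coordinates and energies. The potential aims to copy ωB97M-V/def2-TZVPD. Geometries and energies both include a correction from a small network trained on related steps at the potential's target DFT level. Before we write an energy on the board, we note that barriers count from the partners' complex, as gas-phase electronic energy. For this step the calculation gives a barrier that comes to 28.6 kcal/mol. The blind forecast of 22.0 kcal/mol for the barrier was 6.6 kcal/mol too low. On the other side of the ledger stands a reaction energy that comes to -67.0 kcal/mol between the minima at either end. The barrier counts from one arrangement and conformer of the partners, and a lower one may exist.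

We turn to the bonds themselves, and charges and Wiberg bond orders are those of GFN2-xTB. For the two new bonds we write a bond order of 0.26 for C3-N8 in the transition state and a bond order of 0.25 for C9-N2. The two carbons of the alkyne share a bond order of 2.59 for C3-C9. Across the azide we have a bond order of 1.48 for N8-N1 and a bond order of 2.07 for N1-N2. Between the two partners, the substrate has given up electron density at the transition state, and the cyclohexyl azide has taken up electron density at the transition state.

For scale, the triazole ring has C3-N8 measuring 1.35 Å at the product end of the path and a C9-N2 distance of 1.36 Å at the product end. Back on the saddle point, the computed structure has C3-N8 of length 2.11 Å in the transition structure. The guess of 2.21 Å for C3-N8 proved 0.10 Å too long. The other new bond comes out with C9-N2 measuring 2.19 Å at the saddle. The forecast of 2.12 Å for C9-N2 came out 0.07 Å too short. The drawing leaves out a hydrogen bond from a hydroxyl hydrogen to N2, present at all three points.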